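In `C1C[C:1](=[O+:7][O-:6])C1.[OH2:4]>>C1C[C:1]([O:7][OH:6])([OH:4])C1` the bonds to make are C1-O4 and O6-H4, and the bond to break is O4-H4. The step drawn here, read from left to right, is an addition of the O-H bond of a single water or alcohol molecule across a carbonyl oxide, computed in the gas phase. On the left stands the carbonyl oxide `[O-:6][O+:7]=[C:1]1CCC1`, a four-membered carbon ring of C1 and three methylene groups. C1 is double-bonded to O7, and O7 is joined to the terminal O6. O7 carries the formal plus charge and O6 the formal minus charge. The other reactant is water, `[OH2:4]`, where O4 bears H4 and one further hydrogen. On the right stands a single neutral molecule, `[OH:6][O:7][C:1]1([OH:4])CCC1`. H4 passes from O4 to O6, and O6 ends up as the outer oxygen of a hydroperoxy group attached to C1 through O7. O4 is the oxygen of a hydroxy group on that same carbon. C1-O7 drops to a single bond. C1 carries four single bonds: two to ring carbons, one to O4 and one to O7. The geometries come from B3LYP-D3(BJ)/def2-SVP and stay the same at both levels; the energies are electronic, in the gas phase; by reaction energy is meant the difference between the separate, relaxed molecules of the two sides. From B3LYP-D3(BJ)/def2-SVP to B3LYP-D3(BJ)/def2-TZVP this step's reaction energy goes from -50.8 kcal/mol to -40.8 kcal/mol, a shift of +10.0 kcal/mol. Among the 95 steps counted for this class, shifts run from +6.6 kcal/mol to +10.3 kcal/mol in eight cases of ten, with a median of +8.8 kcal/mol; this step, one of those counted, lies inside that span. For a further step in this class, the estimate of the reaction energy at B3LYP-D3(BJ)/def2-TZVP is the value at B3LYP-D3(BJ)/def2-SVP plus 8.8 kcal/mol, give or take 2.2 kcal/mol, that span's farthest reach from its median; it is the shift's spread that the margin measures: how near either level comes to the true value is another matter. Applied to this step, the rule turns -50.8 kcal/mol into -42.0 kcal/mol (plus 8.8 kcal/mol); the value computed at B3LYP-D3(BJ)/def2-TZVP is -40.8 kcal/mol, 1.2 kcal/mol away, inside the margin.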